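I start with what the forecaster could see: the structures, the bonds that change, the level and the medium. It could see no number of the calculation. I put the step down as drawn: `C=C[N:4]=[N+:5]=[N-:7].CC(=O)N[C:3](C)=[CH2:9]>>C=C[N:4]1[N:5]=[N:7][CH2:9][C@@:3]1(C)NC(C)=O`.

The step drawn here, read from left to right, is a 1,3-dipolar cycloaddition of an azide to an alkene.

Partner A is `C=C[N:4]=[N+:5]=[N-:7]`, which bears N4, N5 and N7, and partner B is `[CH2:9]=[C:3](C)NC(C)=O`, which bears C3 and C9.

I read the drawing before anything else. N4 carries the vinyl group. N7 is the terminal nitrogen of the azide. C3 carries a methyl group and the nitrogen of the acetamido group. C9 is the methylene end of the double bond. Two bonds form, N4-C3 and N7-C9. A ring of five atoms closes, made of N4, N5, N7, C9 and C3. C3-C9 drops to a single bond. N4-N5 drops to a single bond too.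

Now I follow the forecaster's thinking. The forecaster reasoned that the acetamido nitrogen would push electron density onto C9. It reasoned that N7 would be the electrophilic end of the azide. The forecaster expected these two atoms to pair up strongly. It expected a short N7-C9 and a long N4-C3 at the transition state. The forecaster inferred from those lengths that the transition state would be central. Then came the height of the barrier. The forecaster thought that the vinyl group would slightly reduce the reactivity of the azide. It reasoned that the carbonyl would share the nitrogen lone pair and weaken the donation. The forecaster concluded that both effects would weigh on the barrier.

That is all the reasoning I need. I turn to the calculation and take one question at a time.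

What kind of path is it? The path has a single stage. The calculation locates a saddle point with a single imaginary frequency of 355i cm-1. Of the stretching of the two forming bonds in the imaginary mode, N7-C9 makes up 71%.

I want a scale for the distances, and the product gives me one. The path ends with N7-C9 at 1.47 Å at the product end of the path and N4-C3 at 1.48 Å.

Now the transition state itself, one bond at a time. The optimised structure has N7-C9 at 2.03 Å at the transition state. The forecast of 2.10 Å for N7-C9 came out 0.07 Å too long, which counts as a hit.

I move to the bond at the substituted carbon. Here the structure has N4-C3 at 2.25 Å. The forecast of 2.50 Å for N4-C3 came out 0.25 Å too long.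

Distances alone leave me short, so I go to the bonding. The bond orders are of Wiberg's kind, in the IAO basis and the charges are IAO charges, at B3LYP-D3(BJ)/def2-SVP. The computed structure carries N4-C3 with a bond order of 0.26 at the transition state and N7-C9 with a bond order of 0.44. I check the bonds of the two partners as well. Here I find N4-N5 with a bond order of 1.38, C3-C9 with a bond order of 1.44 and N5-N7 with a bond order of 2.04.

How far along the path does this place the structure? N4-C3 has covered 28% of the way to its product bond order. N7-C9 has covered 43% of the way to its product bond order. The two forming bonds have made 36% of their change in bond order on average. The blind forecast that the transition state would be central does not hold: the saddle point is early.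

I look at the electrons next. The gap from the HOMO of partner A to the LUMO of partner B at B3LYP-D3(BJ)/def2-SVP, 6.5 eV, is larger than the gap from the HOMO of partner B to the LUMO of partner A at B3LYP-D3(BJ)/def2-SVP, 5.0 eV. Partner B has given up 0.16 e of charge at the transition state. Partner A has taken up 0.16 e of charge at the transition state.

Only the energy is left. Unless the sentence names something else, read every energy as enthalpy at ωB97X-D/def2-TZVP on geometries from B3LYP-D3(BJ)/def2-SVP in the gas phase and every barrier as measured from the complex of the two partners. Across the whole step the calculation gives a -20.4 kcal/mol reaction energy in enthalpy between the minima at the two ends of the path at ωB97X-D/def2-TZVP//B3LYP-D3(BJ)/def2-SVP in the gas phase.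

Last comes the climb. In the calculation, with the saddle point and the minima on both sides kept as optimised at B3LYP-D3(BJ)/def2-SVP, the barrier in enthalpy above the complex of the two partners in the gas phase comes to 18.4 kcal/mol at B3LYP-D3(BJ)/def2-SVP, 20.7 kcal/mol at B3LYP-D3(BJ)/def2-TZVP, 25.9 kcal/mol at M06-2X/def2-TZVP, 22.9 kcal/mol at ωB97X-D/6-311+G(d,p) and 25.1 kcal/mol at ωB97X-D/def2-TZVP. The blind forecast of 17.0 kcal/mol for the barrier in enthalpy above the complex of the two partners at ωB97X-D/def2-TZVP//B3LYP-D3(BJ)/def2-SVP in the gas phase came out 8.1 kcal/mol too low.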